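Put yourself in the forecaster's seat, with nothing but two drawings in front of you. The forecaster thought at once of a four-membered ring of reacting atoms and expected a barrier that would be hard to climb.

Here are the drawings. One reactant is `C[C:3](=O)[N+:7](=O)[O-]`, the other is `C[CH2:2]C`. The products are `C[C:3](=O)[CH:2](C)C` and `O=[NH+:7][O-]`. Read the labels with me. C2 is the middle carbon of the alkane and carries H2. C3 is the carbonyl carbon and carries N7 of the nitro group. Between the reactant and product drawings, C2-H2 breaks and N7-C3 breaks, while C2-C3 forms and H2-N7 forms. Two bonds break and two bonds form.

What would make the climb hard? The forecaster reasoned that nothing activates the alkane and that four electrons in so small a ring would be an unfavourable arrangement. What would ease it? The forecaster argued that the bond between the carbonyl carbon and the nitro nitrogen should be weak and should stretch cheaply. It reasoned too that the secondary carbon would cope with developing cationic or radical character. The forecaster judged the nitrogen-protonated product to be a high-energy form, so it expected no real push from the reaction energy.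

And the geometry? The forecaster pictured the hydrogen roughly shared between C2 and N7, so it expected C2-H2 to be clearly stretched. The forecaster thought that C2 would be surrounded by five neighbours, so it expected C2-C3 to stay well beyond a normal single bond. With one breaking bond much changed, the hydrogen shared and the carbon-carbon bond unmade, the forecaster concluded that the transition state would be central.

The saddle point and the energies are the RGD1 data set's: electronic energies at B3LYP-D3/TZVP in the gas phase, each side as the set optimised it, each molecule on its own. The set assigned the saddle point to this reaction with a trained classifier and reports no path followed from it at a DFT level. Bond orders (Wiberg, IAO basis) and IAO charges are ours, at B3LYP-D3(BJ)/def2-SVP on the set's geometries.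

Look at the hydrogen's old bond. The optimised saddle point has C2-H2 measuring 1.34 Å at the transition state. The forecast of 1.40 Å for C2-H2 came out 0.06 Å too long, which counts as a hit. Turn now to the new carbon-carbon contact, and you find C2-C3 measuring 2.03 Å. On this distance, the forecast of 2.30 Å for C2-C3 came out 0.27 Å too long. The other two sides of the ring of four atoms are H2-N7 measuring 1.62 Å and N7-C3 measuring 2.50 Å.

How far has each bond come? Among the breaking bonds, N7-C3 has made 88% of its change in bond order, and C2-H2 has made 62% of its change in bond order. Among the forming bonds, C2-C3 has made 37% of its change in bond order, and H2-N7 has made 24% of its change in bond order. Over the whole ring, the four forming and breaking bonds have made 53% of their change in bond order on average. As to where that places the saddle point: the blind forecast that the transition state would be central holds: this is a central transition state.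

Now the energies. From reactants to products you get a reaction energy of -1.2 kcal/mol. The way back has a reverse barrier above the separate products that comes to 53.3 kcal/mol. How high is the forward climb? The calculation gives a barrier above the separate reactants that comes to 52.1 kcal/mol. The blind forecast of 70.0 kcal/mol for the barrier came out 17.9 kcal/mol too high.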